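`C/[N:9]=[CH:1]/[CH:3]([NH2:5])[CH:7](C)C`

Which of C7-C1, N9-H5, C3-C7 and N5-H5 have to be made, and which broken, in this step: `C/[N:9]=[CH:1]/[CH:3]([NH2:5])[CH:7](C)C>>[H]/[N:5]=[CH:3]/[CH:1]([NH:9]C)[CH:7](C)C`? Steps of two public data sets, computed anew, with the same pattern of forming, breaking and order-changing bonds between the same elements make up its class. You answer the question by reading the reactant along its chain, so let us do that. It is one molecule. N9 carries a methyl group and is doubly bonded to C1, so this end of the molecule is an imine. C1 bears one hydrogen and is singly bonded to C3. C3 bears one hydrogen and two further groups: the amino group at N5, whose two hydrogens include H5, and an isopropyl group attached through C7. C7 bears one hydrogen and two methyl groups. Now, what is new in the product? C7-C1 forms and C3-C7 breaks, so the isopropyl group stands on C1 in place of C3. N9-H5 forms and N5-H5 breaks, so H5 has passed from N5 to N9. C1-N9 drops to a single bond, which leaves an amine nitrogen at N9, bearing its methyl group and H5. C3-N5 rises to a double bond, which gives a new imine end, and N5 bears a single hydrogen there. The methyl group on N9 and the two methyl groups on C7 stay where they are, and so do the hydrogens on C1, C3 and C7. And how large is the ring at the saddle point? There the reacting atoms form a ring of six atoms. Electronic energies in the gas phase, barriers from the minimum at the reactant end of the path; both levels on geometries from B3LYP-D3(BJ)/def2-SVP. This step's barrier is 57.7 kcal/mol at M06-2X/def2-TZVP and 58.5 kcal/mol at ωB97M-V/def2-TZVP: it moves by +0.8 kcal/mol. Its class, 42 steps computed alike, has a median of +0.7 kcal/mol for that change, with eight of ten from -0.6 kcal/mol to +1.6 kcal/mol: this step lies inside that span. For a next step of this class computed alike: add the class's median to the barrier at M06-2X/def2-TZVP and allow for 1.3 kcal/mol: in eight of ten or more of these steps the sum lay that near the barrier at ωB97M-V/def2-TZVP. For this step too the sum came within the allowance: 58.4 kcal/mol, 0.1 kcal/mol from its barrier at ωB97M-V/def2-TZVP; taken as it is, the barrier at M06-2X/def2-TZVP misses that at ωB97M-V/def2-TZVP by 0.8 kcal/mol; this step is itself among the 42 steps counted.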